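The ring of atoms in which the bonds change can be read from the reaction as drawn, `N#CC/[CH:5]=[S+:8]/[O-:1].FC(F)(F)[C:9]#[C:7]C(F)(F)F>>N#CC[C@H:5]1[S:8][O:1][C:7](C(F)(F)F)=[C:9]1C(F)(F)F`. At the saddle point this ring has five atoms: C5, S8, O1, C7 and C9. C5 carries a hydrogen and the cyanomethyl group and is doubly bonded to S8, which also holds O1. C7 and C9 are the two carbons of the triple bond, and each bears a trifluoromethyl group. In the product, C5-C9 and O1-C7 are new bonds, C5-S8 drops to a single bond, and C9-C7 stands as a double bond. As drawn, from left to right, this step is a 1,3-dipolar cycloaddition of a sulfine (a thiocarbonyl oxide) to an alkyne.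

The saddle point and the minima on both sides were optimised at B3LYP-D3(BJ)/def2-SVP, and every other level discussed here is a single point on those geometries. What follows gives each barrier at its named level and offers no ranking of the levels. How high is the saddle point at each level? What reaction energy does each level assign to the step? And how far does each single point stand from the barrier at the geometry's own level?

Unless something else is named, an energy here is an electronic energy at B3LYP-D3(BJ)/def2-SVP in the gas phase, and a barrier is counted from the separated molecules. The geometry's own level returns a barrier of 3.8 kcal/mol in electronic energy above the separated molecules at B3LYP-D3(BJ)/def2-SVP in the gas phase. Among the single points, the series opens with a barrier of 7.6 kcal/mol in electronic energy above the separated molecules at M06-2X/6-311+G(d,p)//B3LYP-D3(BJ)/def2-SVP in the gas phase. The next entry is a barrier of 12.1 kcal/mol in electronic energy above the separated molecules at PBE0-D3(BJ)/def2-TZVP//B3LYP-D3(BJ)/def2-SVP in the gas phase. The calculation then assigns the same saddle point a barrier of 14.1 kcal/mol in electronic energy above the separated molecules at ωB97M-V/def2-TZVP//B3LYP-D3(BJ)/def2-SVP in the gas phase. The final pair of levels shares its functional and differs in basis set. The first of the pair has a barrier of 11.1 kcal/mol in electronic energy above the separated molecules at ωB97X-D/6-311+G(d,p)//B3LYP-D3(BJ)/def2-SVP in the gas phase, and the second has a barrier of 17.8 kcal/mol in electronic energy above the separated molecules at ωB97X-D/def2-TZVP//B3LYP-D3(BJ)/def2-SVP in the gas phase.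

Now the two ends of the step, taken in the same order. The geometry's own level assigns a reaction energy in electronic energy between the separate, relaxed molecules of the two sides at B3LYP-D3(BJ)/def2-SVP in the gas phase that comes to -74.3 kcal/mol. The single points open with a reaction energy in electronic energy between the separate, relaxed molecules of the two sides at M06-2X/6-311+G(d,p)//B3LYP-D3(BJ)/def2-SVP in the gas phase that comes to -73.6 kcal/mol. Then comes a reaction energy in electronic energy between the separate, relaxed molecules of the two sides at PBE0-D3(BJ)/def2-TZVP//B3LYP-D3(BJ)/def2-SVP in the gas phase that comes to -61.9 kcal/mol, and next a reaction energy in electronic energy between the separate, relaxed molecules of the two sides at ωB97M-V/def2-TZVP//B3LYP-D3(BJ)/def2-SVP in the gas phase that comes to -61.6 kcal/mol. The final pair has a reaction energy in electronic energy between the separate, relaxed molecules of the two sides at ωB97X-D/6-311+G(d,p)//B3LYP-D3(BJ)/def2-SVP in the gas phase that comes to -69.5 kcal/mol and a reaction energy in electronic energy between the separate, relaxed molecules of the two sides at ωB97X-D/def2-TZVP//B3LYP-D3(BJ)/def2-SVP in the gas phase that comes to -57.8 kcal/mol.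

There remain the differences at the saddle point, level by level. To begin, set against B3LYP-D3(BJ)/def2-SVP, M06-2X/6-311+G(d,p)//B3LYP-D3(BJ)/def2-SVP raises the barrier, counted from the separated molecules, by 3.9 kcal/mol, both in electronic energy in the gas phase. Next in the series, set against B3LYP-D3(BJ)/def2-SVP, PBE0-D3(BJ)/def2-TZVP//B3LYP-D3(BJ)/def2-SVP raises the barrier, counted from the separated molecules, by 8.3 kcal/mol, both in electronic energy in the gas phase. For the entry that comes next, set against B3LYP-D3(BJ)/def2-SVP, ωB97M-V/def2-TZVP//B3LYP-D3(BJ)/def2-SVP raises the barrier, counted from the separated molecules, by 10.3 kcal/mol, both in electronic energy in the gas phase. In the final pair, set against B3LYP-D3(BJ)/def2-SVP, ωB97X-D/6-311+G(d,p)//B3LYP-D3(BJ)/def2-SVP raises the barrier, counted from the separated molecules, by 7.4 kcal/mol, both in electronic energy in the gas phase. For its second member, set against B3LYP-D3(BJ)/def2-SVP, ωB97X-D/def2-TZVP//B3LYP-D3(BJ)/def2-SVP raises the barrier, counted from the separated molecules, by 14.0 kcal/mol, both in electronic energy in the gas phase.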